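The ring in which the bonds change belongs to this step, `c1ccc(-[c:2]2o[cH:3][cH:1][cH:7]2)cc1.FC[CH:5]=[O:8]>>FC[C@@H:5]1[C@:2]2(c3ccccc3)O[C@@H:3]([CH:1]=[CH:7]2)[O:8]1`, and at the exo saddle point it holds six reacting atoms: C2, C7, C1, C3, O8 and C5. As drawn, from left to right, this step is a hetero-Diels-Alder reaction of a diene with a heterodienophile.

Reading the drawing, one partner is a five-membered ring of four carbons and one oxygen, with a phenyl group on C2. C2 and C3 are the two ring carbons next to that oxygen. The other partner is an aldehyde whose carbon C5 carries a fluoromethyl group. C2-C5 forms and C3-O8 forms, so two new bonds tie the partners to each other. C7-C1 rises to a double bond. C2-C7 drops to a single bond, C1-C3 drops to a single bond, and C5-O8 drops to a single bond.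

The saddle point and the minima on both sides were optimised at B3LYP-D3(BJ)/def2-SVP in gas phase, and every other level here is a single point on those structures. What I want to know is plain. How high is the barrier, where does the product lie against the starting molecules, and how far do these numbers differ from level to level?

Energies are given in electronic energy at B3LYP-D3(BJ)/def2-SVP in the gas phase and a barrier is counted from the separated molecules, unless something else is named. The step carries a 22.3 kcal/mol barrier in electronic energy above the separated molecules at B3LYP-D3(BJ)/def2-SVP in the gas phase. Its balance is a reaction energy that comes to 5.7 kcal/mol in electronic energy between the separate, relaxed molecules of the two sides at B3LYP-D3(BJ)/def2-SVP in the gas phase.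

The first single point is B3LYP/def2-SVP. Here the step carries a 30.6 kcal/mol barrier in electronic energy above the separated molecules at B3LYP/def2-SVP//B3LYP-D3(BJ)/def2-SVP in the gas phase. Its balance is a reaction energy that comes to 13.8 kcal/mol in electronic energy between the separate, relaxed molecules of the two sides at B3LYP/def2-SVP//B3LYP-D3(BJ)/def2-SVP in the gas phase. At B3LYP-D3(BJ)/def2-SVP, in electronic energy, the D3(BJ) dispersion term lowers the barrier, counted from the separated molecules, by 8.3 kcal/mol.

Now one functional with two basis sets, starting with M06-2X/6-31G(d). This single point yields a 20.8 kcal/mol barrier in electronic energy above the separated molecules at M06-2X/6-31G(d)//B3LYP-D3(BJ)/def2-SVP in the gas phase. Beside it stands a reaction energy that comes to -1.8 kcal/mol in electronic energy between the separate, relaxed molecules of the two sides at M06-2X/6-31G(d)//B3LYP-D3(BJ)/def2-SVP in the gas phase. Going from B3LYP-D3(BJ)/def2-SVP to M06-2X/6-31G(d)//B3LYP-D3(BJ)/def2-SVP, in electronic energy in the gas phase, lowers the barrier, counted from the separated molecules, by 1.5 kcal/mol.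

The second basis set gives M06-2X/def2-TZVP. The step now carries a 24.7 kcal/mol barrier in electronic energy above the separated molecules at M06-2X/def2-TZVP//B3LYP-D3(BJ)/def2-SVP in the gas phase. Beside it stands a reaction energy that comes to 3.3 kcal/mol in electronic energy between the separate, relaxed molecules of the two sides at M06-2X/def2-TZVP//B3LYP-D3(BJ)/def2-SVP in the gas phase. Going from B3LYP-D3(BJ)/def2-SVP to M06-2X/def2-TZVP//B3LYP-D3(BJ)/def2-SVP, in electronic energy in the gas phase, raises the barrier, counted from the separated molecules, by 2.4 kcal/mol.

Another functional comes next, PBE0-D3(BJ)/def2-SVP. This single point yields an 18.7 kcal/mol barrier in electronic energy above the separated molecules at PBE0-D3(BJ)/def2-SVP//B3LYP-D3(BJ)/def2-SVP in the gas phase. Its balance is a reaction energy that comes to -1.8 kcal/mol in electronic energy between the separate, relaxed molecules of the two sides at PBE0-D3(BJ)/def2-SVP//B3LYP-D3(BJ)/def2-SVP in the gas phase. Going from B3LYP-D3(BJ)/def2-SVP to PBE0-D3(BJ)/def2-SVP//B3LYP-D3(BJ)/def2-SVP, in electronic energy in the gas phase, lowers the barrier, counted from the separated molecules, by 3.6 kcal/mol.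

The final single point is ωB97X-D/6-311+G(d,p). For the same structures it yields a 25.2 kcal/mol barrier in electronic energy above the separated molecules at ωB97X-D/6-311+G(d,p)//B3LYP-D3(BJ)/def2-SVP in the gas phase. Its balance is a reaction energy that comes to 3.9 kcal/mol in electronic energy between the separate, relaxed molecules of the two sides at ωB97X-D/6-311+G(d,p)//B3LYP-D3(BJ)/def2-SVP in the gas phase. Going from B3LYP-D3(BJ)/def2-SVP to ωB97X-D/6-311+G(d,p)//B3LYP-D3(BJ)/def2-SVP, in electronic energy in the gas phase, raises the barrier, counted from the separated molecules, by 2.9 kcal/mol.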